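`C#[C:5][O:2][C:8](=O)[O:1]C`

O1-C5, O2-C5 and C8-O1 are the bonds to make and break here, and C8-O2 is the bond whose order changes: `C#[C:5][O:2][C:8](=O)[O:1]C>>C#[C:5][O:1]C.O=[C:8]=[O:2]`. Sorted by what happens to the bonds, this step stands with steps that start from one molecule, from two public data sets, recomputed at one level, in which likewise a carbon-oxygen bond forms, two carbon-oxygen bonds break and a carbon-oxygen single bond becomes a double bond. The sorting looks at the changing bonds and at which of them share an atom, at nothing beyond in the molecule; the members hold up to 10 non-hydrogen atoms.

The starting molecule is a carbonate with two different ends and seven non-hydrogen atoms. C8 is the carbonate carbon: it has a double bond to an unlabelled oxygen and single bonds to O1 and O2. O1 bears a methyl group. O2 bears C5, the inner carbon of an ethynyl group, and the triple bond of C5 runs to a terminal carbon with one hydrogen. One molecule enters the step and two leave it. O1 changes partner: C8-O1 breaks and O1-C5 forms. In the same step O2-C5 breaks, which leaves O2 on C8 alone, and C8-O2 rises to a double bond. At the saddle point the reacting atoms O1, C5, O2 and C8 form a ring of four atoms. New on the product side are an ether, with O1 between the methyl group and C5, and carbon dioxide, where C8 bears two double bonds to oxygen.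

Measured from the minimum at the reactant end of the path, the two barriers share one level, B3LYP-D3(BJ)/def2-SVP in the gas phase, which also gave geometries and harmonic frequencies; in this class one molecule passes through the saddle point. The energy that vibrations keep at absolute zero, the zero-point energy, differs between starting point and saddle point: that difference is added to the electronic barrier. This step's barrier goes from 61.4 kcal/mol in electronic energy to 59.4 kcal/mol with zero-point energy: by -2.0 kcal/mol. Over 110 counted steps of the class: a median correction of -2.7 kcal/mol, -3.4 kcal/mol to -1.6 kcal/mol for four in five; this step's correction lies inside that range. A margin of 1.1 kcal/mol around the electronic barrier less 2.7 kcal/mol took in at least four in five of these steps: keep it for a further step. Applied here the rule yields 58.7 kcal/mol, the calculation 59.4 kcal/mol; that leaves 0.7 kcal/mol, which is inside the margin.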